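Note to self: start with what sits at the reacting atoms, straight from the drawing. On the left stand `[CH:9]#[N+:1][CH2-:7]` and `CN(C)/[CH:4]=[CH:5]/C#N`; the alkene carries a dimethylamino group on C4 and a cyano group on C5, each of these two carbons also bears one hydrogen, and the two groups are drawn trans across the double bond. The whole step as drawn: `[CH:9]#[N+:1][CH2-:7].CN(C)/[CH:4]=[CH:5]/C#N>>CN(C)[C@H:4]1[CH2:7][N:1]=[CH:9][C@@H:5]1C#N`. As drawn, from left to right, this step is a 1,3-dipolar cycloaddition of a nitrile ylide to an alkene. The ylide is a chain of three atoms: C9, a carbon with one hydrogen, at one end, N1 in the middle with the formal positive charge, and C7, a methylene end with the formal negative charge. The right side holds a single molecule, `CN(C)[C@H:4]1[CH2:7][N:1]=[CH:9][C@@H:5]1C#N`, a five-membered ring with one nitrogen and no formal charges. Two bonds form. C9-C5 forms, joining the hydrogen-bearing end of the ylide to the cyano-bearing carbon. C7-C4 forms, joining the methylene end to the carbon with the dimethylamino group. C5-C4 drops to a single bond. The triple bond of the ylide appears as a double bond inside the ring. C4 and C5 are drawn as stereocentres in the product, each with its configuration specified.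

The level is B3LYP-D3(BJ)/def2-SVP in the gas phase, for geometries and harmonic frequencies too; throughout this class two molecules become one; each reaction energy is the difference between the separate, relaxed molecules of the two sides: what the product side has, less what the reactant side has; free energies are for ideal gases at 298.15 K, each species at 1 atm. The electronic reaction energy of this step, -54.2 kcal/mol, becomes -34.9 kcal/mol in free energy: the correction amounts to +19.3 kcal/mol. Two molecules end as one, so free motion has turned into vibration: the entropy term alone comes to +15.1 kcal/mol; beside the entropy term stands +4.2 kcal/mol of zero-point energy and thermal enthalpy. Over all 22,021 computed steps in which two molecules become one, whatever their class, none larger than 28 non-hydrogen atoms, the middle one of the corrections is +18.1 kcal/mol; four in five stay between +16.1 kcal/mol and +19.7 kcal/mol; for a similar step of a class not counted here: add 18.1 kcal/mol to its electronic reaction energy; margin 2.0 kcal/mol. That margin comes from the classes counted, most of them cycloadditions, and does not hold for every class: many steps that join two molecules add only about 15 kcal/mol. Narrowed to this class (262 counted steps) the median correction is +19.4 kcal/mol and four in five fall between +18.3 kcal/mol and +20.3 kcal/mol; this step's own correction lies inside that range. On a further step of the class the estimate of the reaction energy in free energy is its electronic reaction energy plus 19.4 kcal/mol, give or take 1.1 kcal/mol (how far that range reaches from its median); neither margin says how accurate a reaction energy is at this level: each measures the spread of the correction. The coarser rule, worked on this step, gives -36.1 kcal/mol where the calculation has -34.9 kcal/mol: 1.2 kcal/mol apart, inside the coarser rule's margin of 2.0 kcal/mol. With the class's median instead, -54.2 kcal/mol plus 19.4 kcal/mol makes -34.8 kcal/mol, 0.1 kcal/mol away from the computed -34.9 kcal/mol, inside the class's margin of 1.1 kcal/mol; the nearer estimate is the class's. This step's electronic reaction energy is better taken from ωB97M-V/def2-TZVP, which on the same geometries gives -63.4 kcal/mol.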